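`COC(=O)C[C:7](=[O:10])[CH:2]=[C:1]=[O:6].C[C:9]#[C:5]C`

How far along its path does the saddle point of this step lie, and does the step go with the others of its class?

O10-C9 and C1-C5 are the two bonds that have to be made in `COC(=O)C[C:7](=[O:10])[CH:2]=[C:1]=[O:6].C[C:9]#[C:5]C>>COC(=O)C[c:7]1[o:10][c:9](C)[c:5](C)[c:1](=[O:6])[cH:2]1`, while O10-C7, C2-C1 and C9-C5 have to give up bond order and stay bonded. The step drawn here, read from left to right, is a [4+2] cycloaddition of an alpha-oxoketene with an alkyne to a 4H-pyran-4-one.

Take the left-hand molecule, `COC(=O)C[C:7](=[O:10])[CH:2]=[C:1]=[O:6]`. The ketene unit is C2, C1 and O6, with C1 carrying two double bonds, one to C2 and one to O6. The ketone unit is C7 and O10. C7 and C2 are joined by a single bond, so O10, C7, C2 and C1 make up a four-atom stretch with two double bonds in it. C2 carries one hydrogen. C1 has only C2 and O6 as neighbours. C7 carries a methylene group, and that methylene is bonded to a methyl ester group. The ester group therefore stands on no reacting atom: it is one methylene away from C7.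

The right-hand molecule, `C[C:9]#[C:5]C`, is a symmetrical alkyne. C9 and C5 are joined by a triple bond, and each of them bears one methyl group.

Now join the two partners. O10-C9 forms and ties the ketone oxygen at one end of the four-atom stretch to one alkyne carbon. C1-C5 forms and ties the central ketene carbon at the other end to the other alkyne carbon. Walk round the new connections: O10, C9, C5, C1, C2, C7 and back to O10. That gives a six-membered ring of five carbons and one oxygen in the product, `COC(=O)C[c:7]1[o:10][c:9](C)[c:5](C)[c:1](=[O:6])[cH:2]1`. Every atom of both partners ends up in this product, so nothing is expelled.

Inside the ring, O10-C7 drops to a single bond. C2-C1 drops to a single bond as well. C7-C2 gains double-bond character. C9-C5, a triple bond in the alkyne, is a double bond in the pyranone. O6 stays attached to C1 as the carbonyl oxygen of the product. In that product C7 bears the methylene with its ester group, C9 and C5 each keep their methyl group, and C2 keeps its hydrogen.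

How far a bond has come means the share that it has made of its change in Wiberg bond order between the path's two ends; energies are electronic, at B3LYP-D3(BJ)/def2-SVP, in the gas phase, counted from the complex of the two partners. 25.7 kcal/mol up to the saddle point, -48.9 kcal/mol from end to end of the path. The saddle point in numbers: O10-C9 2.40 Å (bond order 0.11) and C1-C5 1.81 Å (bond order 0.53). There the two forming bonds have come 31% of their way on the mean; in its class, 244 steps computed alike, the median is 24% and eight of ten lie between 15% and 27%: this step lies over the upper end of that span. Halved at the median of their reaction energies, -58.4 kcal/mol, these steps show a median of 23% at the saddle points of the more downhill half and of 25% in the other half: in this class the bonds have come less far at the saddle points of the more downhill steps; this step is of the less downhill half. Three classes computed alike, in the order of their median reaction energies, each with that median and with the median of how far the bonds have come at its saddle points: this step's class, 244 steps: -58.4 kcal/mol, 24%; a six-electron ring closure of a dienylketene to a cyclohexa-2,4-dienone, 118 steps: -28.6 kcal/mol, 27%; a four-centre beta-elimination of a 2-substituted ethylsilane, 81 steps: -6.6 kcal/mol, 54%. In 0 of every 100 steps of this step's class the bond that stands in O10-C9's place is further along at the saddle point than the one in C1-C5's, in 67 the other way round; in 33 the two are level or no call can be made; in this step C1-C5 is the further along. In this step's class the bonds have come within 9 points of the class's median in eight of ten or more of the steps: so much to allow for on a next step of the class; less far the more downhill that next step is.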